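`C[C:6]1=[C:1](c2cccc(C#N)c2)[CH2:9]S[CH2:4]1>>C[c:6]1[c:1](-c2cccc(C#N)c2)[cH:9]s[cH:4]1.[H][H]`

`CC(C)(C)[C:1]1=[C:6](C)[CH2:4]S[CH2:9]1>>CC(C)(C)[c:1]1[c:6](C)[cH:4]s[cH:9]1.[H][H]`

The pair shown is made of two reactions of a single class: each time, from left to right as drawn, a loss of dihydrogen from a five-membered ring (a 1,4-elimination across the ring).

In both the 3-cyanophenyl member and the tert-butyl member, the left-hand side is a single molecule: a five-membered ring of one sulfur and four carbons, in which C1 is double-bonded to C6, C6 carries a methyl group, and the methylene carbons C4 and C9 each stand beside the sulfur, C4 bonded to C6 and C9 bonded to C1. The right-hand side holds two molecules: a substituted thiophene and dihydrogen. The bond H9-H4 is new on the right, joining one hydrogen from each methylene carbon; the bonds H9-C9 and C4-H4 are gone. Within the ring, C9-C1 and C6-C4 gain double-bond character, and C1-C6 drops to a single bond. The one group that is changed is the 3-cyanophenyl group of the 3-cyanophenyl member, which stands in the place of the tert-butyl group of the tert-butyl member. On both sides of each reaction, that group is bonded directly to C1, one of the atoms whose ring bonds change. C1 is next to C9, the carbon that bears H9 on the left, and lies two ring bonds from C4, which bears H4. The cyano group of the 3-cyanophenyl member lies further off, at the meta position of the phenyl ring.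

The same structures, optimised at B3LYP-D3(BJ)/def2-SVP, are used for both kinds of energy, and the harmonic frequencies come from that level; only the kind of energy changes; level and medium stay B3LYP-D3(BJ)/def2-SVP and the gas phase; a difference of 1.0 kcal/mol or less is too close to call; above that, the lower reaction energy is the more negative or less positive one; both reaction energies are defined alike: the difference between the separate, relaxed molecules of the two sides, with the left-hand side subtracted; zero-point correction means adding, for each molecule, the energy that its harmonic vibrations keep at absolute zero.

In electronic energy the reaction energy of the 3-cyanophenyl member is 16.0 kcal/mol and that of the tert-butyl member 14.1 kcal/mol; the tert-butyl member's reaction energy is the lower of the two, by 1.9 kcal/mol.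

The reaction energies in the zero-point-corrected energy are 8.2 kcal/mol (the 3-cyanophenyl member) and 6.4 kcal/mol (the tert-butyl member); the tert-butyl member's reaction energy is the lower of the two, by 1.8 kcal/mol.

The difference, the tert-butyl member's reaction energy less the 3-cyanophenyl member's, is itself a reaction energy: that of a formal exchange, the tert-butyl member's reaction run forwards and the 3-cyanophenyl member's run backwards.

As the kind of energy changes, the 3-cyanophenyl member's reaction energy shifts by -7.8 kcal/mol, the tert-butyl member's by -7.7 kcal/mol: the difference goes from -1.9 kcal/mol to -1.8 kcal/mol, a change of 0.1 kcal/mol.

In this class, where 247 pairs of 215 reactions are counted, this change of the kind of energy shifts a reaction energy by 7.7 kcal/mol and the difference within a pair by 0.1 kcal/mol, median sizes; in eight pairs out of ten the difference changes by at most 0.1 kcal/mol; 97 pairs can be ranked in electronic energy, and in the zero-point-corrected energy the ranking is unchanged in 89, reversed in none and lost, as too close, in 8; the pairs counted for the class include this pair.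

If a pair is a new one of this class, take the difference in the zero-point-corrected energy to be its value in electronic energy: within 0.1 kcal/mol of that value eight times out of ten; the ranking is kept in 89 of 97 ranked pairs; for a single reaction energy the median shift is 7.7 kcal/mol: at least twice a difference's 0.1 kcal/mol; the counts compare one setting with the other and give no verdict on the harmonic treatment.

This pair's own difference changes by 0.1 kcal/mol between the two settings, within the rule's 0.1 kcal/mol; in electronic energy as in the zero-point-corrected energy, the lower reaction energy belongs to the tert-butyl member.

How often such an estimate holds was counted on some computed cases of the class; for further cases it may hold less often.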